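The starting molecule is a cyclobutane that carries a hydroperoxy group and a methyl group on one ring carbon and a methyl group on the neighbouring ring carbon; the product holds a cyclopropane with the hydroperoxy group on a side-chain carbon.

`C[C@H:6]1[CH2:3]C[C@:5]1(C)[O:4]O>>C[C@H:6]([O:4]O)[C:5]1(C)C[CH2:3]1`

Two bonds form, C5-C3 and C6-O4, and two bonds break, C6-C3 and C5-O4. The reacting atoms form a ring of four atoms at the transition state.

The Wiberg bond orders (IAO basis, at B3LYP-D3(BJ)/def2-SVP) of the bonds that change, each at the reactant end of the path, at the transition state and at the product end: C5-C3 0.01, 0.36, 0.96; C6-O4 0.03, 0.21, 0.93; C6-C3 0.99, 0.39, 0.01; C5-O4 0.93, 0.25, 0.03.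

C5-O4 ties the hydroperoxy group to the ring carbon that also bears a methyl group, and C6-O4 ties the same oxygen to the neighbouring carbon. In the calculation, of the bonds that form or break, C5-O4, which breaks, has come furthest at the transition state, 75% of its change in bond order, and C6-O4, which forms, least, 20%.

The synchronicity at the transition state is 0.73: it is counted over the bonds that form or break (C5-C3, C6-O4, C6-C3 and C5-O4), and 1 would mean that all of them have gone through the same share of their change in bond order.

Atom by atom, the IAO charge, at B3LYP-D3(BJ)/def2-SVP, in e at the reactant end of the path, the transition state, the product end: C3 -0.24, -0.31, -0.27; C6 -0.11, 0.03, 0.11; O4 -0.24, -0.47, -0.24; C5 0.24, 0.20, 0.02.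

O4 is the oxygen of the hydroperoxy group that is bonded to carbon, with the hydroxyl oxygen as its other neighbour. The computed charges show that O4 is more negative at the transition state than at either end of the path: by 0.23 e than at the reactant end, by 0.23 e than at the product end.

C6 is the ring carbon with one hydrogen and one methyl group, the carbon that exchanges its methylene neighbour for the oxygen. Here on the way to the transition state C6 has become more positive by 0.14 e: the largest such shift among the labelled atoms.

The Wiberg orders of an atom's own changing bonds, summed at the reactant end of the path, then at the transition state, then at the product end: O4 (C6-O4 and C5-O4): 0.96, 0.46, 0.96, with its lowest value at the transition state; C6 (C6-O4 and C6-C3): 1.02, 0.60, 0.94, with its lowest value at the transition state.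

Of every 100 labelled atoms, in the steps computed for this set as this one was, that have two or more changing bonds and are more negative at the transition state than at either end of the path, the sum of these bonds' orders is lowest at the transition state, by 0.10 or more against both ends, in 95, neither lowest nor highest by that much in 5, and highest in 0; O4 is one of the 95 with the lowest sum at the transition state.

For this exchange of the methylene carbon and the hydroperoxy group between two neighbouring carbons the calculation gives a barrier in electronic energy above the minimum at the reactant end of the path at ωB97M-V/def2-TZVP//B3LYP-D3(BJ)/def2-SVP in the gas phase that comes to 88.8 kcal/mol.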